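`[H]/N=[C:6](/N)[O:4]/[C:8](N)=[CH:7]\N`

A ring of four atoms, C6, O4, C8 and C7, holds all the bonds that change at the saddle point of this step: `[H]/N=[C:6](/N)[O:4]/[C:8](N)=[CH:7]\N>>[H]/N=[C:6](/N)[C@@H:7](N)[C:8](N)=[O:4]`. A carbon-carbon bond forms, a carbon-oxygen bond breaks, a carbon-oxygen single bond becomes a double bond and a carbon-carbon double bond becomes a single bond: this step and the other members of its class, steps that start from one molecule, taken from a public data set and computed anew, share this pattern of bonds. Of a structure only the changing bonds, and which of them have an atom in common, decide on membership; 10 non-hydrogen atoms is the largest member's size. In the reactant, O4 bridges two carbons. On one side stands C6, the central carbon of an isourea unit, with a doubly bonded imino nitrogen and an amino group. On the other side stands C8, which carries an amino group and is doubly bonded to C7. C7 bears one hydrogen and a further amino group, and the double bond therefore has an amino group at each end, with O4 on its C8 end. C6 and C7 are three bonds apart, linked through O4 and C8. Reactant and product are uncharged isomers as drawn. In the step, the C6-C7 bond forms and C6-O4 breaks, while C8-O4 rises to a double bond and C8-C7 drops to a single bond. In the product, C6 bears C7 in place of O4 and is an amidine carbon. C8 is the carbonyl carbon of a primary amide, and C7 is a stereocentre bearing hydrogen, an amino group, C6 and C8. One level throughout, B3LYP-D3(BJ)/def2-SVP, gas phase, geometries and harmonic frequencies included; in this class one molecule passes through the saddle point; each barrier is taken from the minimum at the reactant end of the path. A barrier with zero-point energy is the electronic barrier plus the change in the energy that vibrations retain at absolute zero. With zero-point energy the barrier of this step reads 47.3 kcal/mol, in electronic energy 49.9 kcal/mol: they differ by the correction, -2.6 kcal/mol. -2.3 kcal/mol is the median correction over 79 of the class's steps, and -3.1 kcal/mol to -1.4 kcal/mol holds four in five of them; the step told here lies inside that range. To estimate a further step of this class, take 2.3 kcal/mol off its electronic barrier and expect to be within 0.9 kcal/mol, as for at least four in five counted steps. Applied here the rule yields 47.6 kcal/mol, the calculation 47.3 kcal/mol; that leaves 0.3 kcal/mol, which is inside the margin.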